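What stands at the reactant end of the path, with no bond yet changing? The reaction as drawn is `CC[C:9]#[CH:7].C[BH:6]C>>CC/[CH:9]=[CH:7]/[B:6](C)C`.

As drawn, from left to right, this step is a hydroboration of an alkyne by a free monomeric borane, boron and hydrogen adding to one side over four centres.

Which molecule is which? The alkyne is `CC[C:9]#[CH:7]`, and the borane is `C[BH:6]C`, dimethylborane. No atom in either carries a formal charge. The product `CC/[CH:9]=[CH:7]/[B:6](C)C` is one molecule that holds all the atoms of both.

What sits on the reacting atoms of the alkyne? C7 is the terminal carbon of the triple bond and bears one hydrogen. C9 is the inner carbon of the triple bond and bears an ethyl group, joined through its methylene end. The two ends of the triple bond are different as drawn: one carries a hydrogen, the other a chain of two carbons.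

What sits on boron? B6 bears two methyl groups and H6. Both methyl groups stay on B6 from one side of the reaction to the other.

Which bonds form and which break? C7-B6 forms, a new bond between the terminal carbon and boron. C9-H6 forms, a new bond between the inner carbon and the hydrogen that boron carried. B6-H6 breaks. Two bonds form and one breaks, all in the same step. C7-C9 is drawn as a triple bond in the alkyne and as a double bond in the product.

Which hydrogen travels? H6 is the one that moves, from boron to C9. The hydrogen on C7 stays where it is, and the ethyl group stays on C9.

What does each reacting atom bear at the product end? C7 carries its own hydrogen, the double bond to C9, and B6 with its two methyl groups. C9 carries the ethyl group, the former H6 and the double bond to C7. B6 is now joined to two methyl carbons and to C7. As drawn, the ethyl group and boron stand on opposite sides of the double bond, while H6 and B6 stand on one side of it.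

Counted from the complex of the two partners, the energies are electronic, at B3LYP-D3(BJ)/def2-SVP in the gas phase; how far a bond has come is measured by the share made of its change in Wiberg bond order from end to end of the path. This step's barrier is 4.7 kcal/mol and its reaction energy -48.6 kcal/mol. At the saddle point C7-B6 measures 1.75 Å (bond order 0.57), C9-H6 measures 1.85 Å (bond order 0.12) and B6-H6 measures 1.25 Å (bond order 0.76).

28%: so far, on the mean, the three forming and breaking bonds have come at the saddle point; over 92 steps of the class, computed alike, the median is 28%, and the middle eight tenths run from 21% to 34%: this step lies inside that span. Up to a reaction energy of -48.9 kcal/mol, their median, these steps make up the more downhill half, with saddle points at a median of 26%; the other half at 29%: 3 points apart, the more downhill half the less far along, but step by step the tie is weak (a correlation of +0.27 between reaction energy and progress; under +0.50): in this class the two halves do not part clearly; this step is of the less downhill half. Beside two other classes computed alike, from the most downhill on, each with its median reaction energy and the median of how far the bonds have come at its saddle points: this step's own class, 92 steps: -48.9 kcal/mol, 28%; 237 steps of the kind a four-electron ring opening of a 2H-oxete: -27.4 kcal/mol, 49%; 328 steps of the kind a loss of carbon monoxide from a furan-2,3-dione to an alpha-oxoketene: +19.0 kcal/mol, 68%. A next step of this step's class has 7 points to allow for around the class's median: eight of ten or more of its steps keep within that.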